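`[CH:1]#[N+:8][NH-:9].C[C:3]#[C:6]c1ccc(C#N)cc1`

Note to self: how far does the barrier of this ring closure move when only the group on C6 changes?

Here is the 4-cyanophenyl member as drawn, with labels on the reacting atoms: `[CH:1]#[N+:8][NH-:9].C[C:3]#[C:6]c1ccc(C#N)cc1>>C[c:3]1[nH:9][n:8][cH:1][c:6]1-c1ccc(C#N)cc1`. The small partner is `[CH:1]#[N+:8][NH-:9]`, the same in all five members, a chain of three atoms with C1 at one end, N8 in the middle and N9 at the other end. The other partner, here `C[C:3]#[C:6]c1ccc(C#N)cc1`, holds a triple bond between C3 and C6, and C3 carries a methyl group in every member. The ends of the chain meet the ends of the triple bond: C1-C6 forms and N9-C3 forms. That makes two new bonds, and the reacting atoms form a ring of five atoms at the transition state. The product is `C[c:3]1[nH:9][n:8][cH:1][c:6]1-c1ccc(C#N)cc1`, with the ring closed through C3, N9, N8, C1 and C6. Nothing breaks as drawn: each ring atom keeps the neighbours it had.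

What differs between members is the group on C6, bonded straight to a reacting atom. Four members have a phenyl ring there, with a substituent on the carbon across the ring from the bond to C6: a cyano group in 4-cyanophenyl, a methyl group in 4-methylphenyl, an ester group in 4-(methoxycarbonyl)phenyl and an acetyl group in 4-acetylphenyl. The ester and acetyl groups both attach a carbonyl carbon to the phenyl ring. The remaining member, cyclopentyl, joins a saturated ring to C6 and has no phenyl ring at all. That gives two groups as drawn, substituted phenyl and saturated ring, with a carbonyl pair inside the first.

How high are the barriers? Unless something else is named, an energy here is an electronic energy at ωB97M-V/def2-TZVP on geometries from B3LYP-D3(BJ)/def2-SVP in the gas phase and a barrier is counted from the complex of the two partners. Start with the cyano and methyl cases: the barrier in electronic energy above the complex of the two partners at ωB97M-V/def2-TZVP//B3LYP-D3(BJ)/def2-SVP in the gas phase for the 4-methylphenyl member, 16.1 kcal/mol, is higher than that for the 4-cyanophenyl member, 14.5 kcal/mol. For the carbonyl pair, the barrier in electronic energy above the complex of the two partners at ωB97M-V/def2-TZVP//B3LYP-D3(BJ)/def2-SVP in the gas phase for the 4-(methoxycarbonyl)phenyl member, 15.1 kcal/mol, and that for the 4-acetylphenyl member, 15.1 kcal/mol, are about the same. The saturated ring comes out with a 15.0 kcal/mol barrier in electronic energy above the complex of the two partners at ωB97M-V/def2-TZVP//B3LYP-D3(BJ)/def2-SVP in the gas phase for the cyclopentyl member. Over all five members the calculation leaves a range of 1.6 kcal/mol between the lowest and the highest value of the barrier in electronic energy above the complex of the two partners at ωB97M-V/def2-TZVP//B3LYP-D3(BJ)/def2-SVP in the gas phase in the series. Beside it stands a range of 1.9 kcal/mol between the lowest and the highest value of the barrier in electronic energy above the complex of the two partners at B3LYP-D3(BJ)/def2-SVP in the gas phase in the series.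

What else changes from member to member? One quantity at a time, beginning with the reaction energy. The cyano case has a reaction energy for the 4-cyanophenyl member of -105.3 kcal/mol in electronic energy between the minima at the two ends of the path at ωB97M-V/def2-TZVP//B3LYP-D3(BJ)/def2-SVP in the gas phase. Next to it stands a reaction energy for the 4-methylphenyl member of -103.9 kcal/mol in electronic energy between the minima at the two ends of the path at ωB97M-V/def2-TZVP//B3LYP-D3(BJ)/def2-SVP in the gas phase. The ester case shows a reaction energy for the 4-(methoxycarbonyl)phenyl member of -104.8 kcal/mol in electronic energy between the minima at the two ends of the path at ωB97M-V/def2-TZVP//B3LYP-D3(BJ)/def2-SVP in the gas phase. With the acetyl group there is a reaction energy for the 4-acetylphenyl member of -104.9 kcal/mol in electronic energy between the minima at the two ends of the path at ωB97M-V/def2-TZVP//B3LYP-D3(BJ)/def2-SVP in the gas phase. The saturated ring gives a reaction energy for the cyclopentyl member of -102.4 kcal/mol in electronic energy between the minima at the two ends of the path at ωB97M-V/def2-TZVP//B3LYP-D3(BJ)/def2-SVP in the gas phase.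

Now the bonds themselves. The charges are IAO charges and the bond orders are of Wiberg's kind, in the IAO basis, at B3LYP-D3(BJ)/def2-SVP. How far have the two new bonds come at the transition state? In the calculation, the transition state is early in all five members. With the cyano group on the ring, C1-C6 has covered 17% of the way to its product bond order at the transition state of the 4-cyanophenyl member, and N9-C3 has covered 16% of the way to its product bond order. Put as a verdict, at the transition state of the 4-cyanophenyl member, C1-C6 and N9-C3 are about equally far along. With the methyl group, C1-C6 has covered 18% of the way to its product bond order at the transition state of the 4-methylphenyl member, and N9-C3 has covered 15% of the way to its product bond order. For that ring, at the transition state of the 4-methylphenyl member, C1-C6 and N9-C3 are about equally far along. On the carbonyl pair, at the transition state of the 4-(methoxycarbonyl)phenyl member, C1-C6 and N9-C3 are about equally far along, and C1-C6 and N9-C3 are about equally far along at the transition state of the 4-acetylphenyl member. With the saturated ring on C6, C1-C6 has covered 18% of the way to its product bond order at the transition state of the cyclopentyl member, and N9-C3 has covered 13% of the way to its product bond order.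

What about the distance across the forming C1-C6 bond? The optimised structures have a C1-C6 distance of 2.33 Å at the transition state of the 4-cyanophenyl member, a C1-C6 distance of 2.30 Å at the transition state of the 4-methylphenyl member and a C1-C6 distance of 2.32 Å at the transition state of the 4-(methoxycarbonyl)phenyl member. Then come a C1-C6 distance of 2.32 Å at the transition state of the 4-acetylphenyl member and a C1-C6 distance of 2.27 Å at the transition state of the cyclopentyl member.

One more quantity: the charge on C3, the alkyne carbon that carries the methyl group and meets N9. The calculation puts 0.00 e on C3 at the transition state of the 4-cyanophenyl member, -0.01 e on C3 at the transition state of the 4-methylphenyl member and 0.00 e on C3 at the transition state of the 4-(methoxycarbonyl)phenyl member. The two remaining members have 0.00 e on C3 at the transition state of the 4-acetylphenyl member and -0.03 e on C3 at the transition state of the cyclopentyl member.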